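The first thing the forecaster thought on seeing the structures was that the carbonyl group should react poorly with a diene. The step in front of it is `Br[C:5]([CH:2]=[CH2:7])=[CH2:8].Fc1cccc(C[CH:4]=[O:6])c1>>Fc1cccc(C[C@@H:4]2[CH2:8][C:5](Br)=[CH:2][CH2:7][O:6]2)c1`. As drawn, from left to right, this step is a hetero-Diels-Alder reaction of a diene with a heterodienophile. Partner A is `[CH2:7]=[CH:2][C:5](=[CH2:8])Br`, which bears C2, C5, C7 and C8, and partner B is `[O:6]=[CH:4]Cc1cccc(F)c1`, which bears C4 and O6.

What do the drawings alone show? Bromine stands on C5, which is bonded to C2 and C8. C8 and C7 are the two methylene ends of the diene, and C2 links C5 to C7. The fluorinated aryl ring is joined through a methylene group to C4, the carbonyl carbon, and O6 is the carbonyl oxygen. Two bonds form, C8-C4 and C7-O6, and they close a six-membered ring that holds O6. On the way to the product, C5-C2 rises to a double bond, C8-C5 and C2-C7 drop to single bonds, and C4-O6 drops to a single bond. The transition state of this path is endo.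

How hard should the step be? The forecaster reasoned that the carbonyl group had no Lewis acid beside it and only weak donation from the benzyl group. The forecaster judged that the halogen somewhat deactivated the diene. From these two features the forecaster inferred its barrier.

How should the two new bonds compare? The forecaster expected them to be very unequal. It reasoned that C8 should be the nucleophilic diene end and C4 the electrophilic carbon. The forecaster expected C8-C4 to be the advanced bond. It expected C7-O6 to stay long because the oxygen lone pair should be drawn in only as that bond closes. The forecaster argued that the bromine on C5 should polarise the diene and reinforce this inequality.

And the look of the transition state? The forecaster expected it to be early because the bond orders formed at the saddle point should come to a modest sum. The diene should also lose little conjugation before that point.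

What does the calculation make of the path? From reactants to product, the path has a single stage.

How long are the two new bonds at the saddle point? The optimised transition state has a C8-C4 distance of 2.04 Å at the transition state. The forecast of 2.02 Å for C8-C4 turned out 0.02 Å too short, which counts as a hit. For the bond at the oxygen end, the same structure has a C7-O6 distance of 2.04 Å. The forecast of 2.70 Å for C7-O6 turned out 0.66 Å too long. The path closes with a C8-C4 distance of 1.54 Å at the product end of the path and a C7-O6 distance of 1.41 Å.

The next question concerns the electrons at that same point. Bond orders are Wiberg bond orders in the IAO basis and charges are IAO charges. The new bonds stand at a C8-C4 bond order of 0.47 at the transition state and a C7-O6 bond order of 0.35. The carbon chain of the diene shows a C5-C2 bond order of 1.39, a C8-C5 bond order of 1.40 and a C2-C7 bond order of 1.49. The old carbonyl bond shows a C4-O6 bond order of 1.44. Counted over the whole path, C8-C4 has made 48% of its change in bond order, and C7-O6 has made 35% of its change in bond order. The two forming bonds have made 41% of their change in bond order on average. The blind forecast that the transition state would be early does not hold: this is a central transition state.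

Does charge pass between the two molecules? In the calculation, partner A has given up 0.18 e of charge at the transition state, and partner B has taken up 0.18 e of charge at the transition state. The atoms of the carbon-oxygen pair begin with C7 with a charge of -0.27 e at the reactant end of the path and O6 with a charge of -0.38 e. The saddle point then has C7 with a charge of -0.13 e at the transition state and O6 with a charge of -0.45 e.

What does it cost to reach this geometry? Unless something else is named, an energy here is an electronic energy at B3LYP-D3(BJ)/def2-SVP in the gas phase and a barrier is counted from the separated molecules. Over the whole step the calculation gives a -29.6 kcal/mol reaction energy in electronic energy between the separate, relaxed molecules of the two sides at B3LYP-D3(BJ)/def2-SVP in the gas phase. Reaching the saddle point takes distortion of both molecules, and the electronic distortion energy of partner A at B3LYP-D3(BJ)/def2-SVP in the gas phase, 26.0 kcal/mol, is larger than that of partner B, 13.5 kcal/mol. Once both hold that shape, there is an electronic interaction energy of -21.4 kcal/mol between the two distorted partners at the transition state at B3LYP-D3(BJ)/def2-SVP in the gas phase. The climb comes out as an 18.1 kcal/mol barrier in electronic energy above the separated molecules at B3LYP-D3(BJ)/def2-SVP in the gas phase. The blind forecast of 25.0 kcal/mol for the barrier in electronic energy above the separated molecules at B3LYP-D3(BJ)/def2-SVP in the gas phase turned out 6.9 kcal/mol too high.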